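The question is how high the barrier of the step `C=[C:7]=[CH2:5].C[C:2](=O)[CH:6](C)C>>C=[C:7]([CH2:5][C:2](C)=O)[CH:6](C)C` lies and what its transition state looks like.

The forecaster thought of this step as an uncatalysed insertion of the allene into the bond between the acyl carbon C2 and the isopropyl carbon C6. Partner A is `C[C:2](=O)[CH:6](C)C`, which bears C2 and C6, and partner B is `C=[C:7]=[CH2:5]`, which bears C5 and C7. C2 bears the carbonyl oxygen and a methyl group, and C6 is the branching carbon of the isopropyl group. C5 is a terminal carbon of the cumulated chain and C7 is its central carbon. C2-C5 and C6-C7 form, C6-C2 breaks, and C5-C7 drops to a single bond. The reacting atoms C2, C5, C7 and C6 make up a ring of four atoms at the transition state.

The forecaster pictured a four-centre exchange between a single bond and a double bond, with no metal or radical to help. It reasoned that such an exchange would have very poor orbital overlap and essentially no stabilising delocalisation. The forecaster judged that the strong bond between C2 and C6 would have to be nearly broken before either new bond had formed much. It concluded that the barrier should lie well above those of typical pericyclic steps. The carbonyl group was expected to offer some polarisation. The forecaster reasoned that C2 would be electrophilic and that C5 would be the nucleophilic end of the cumulated system. The C2-C5 contact should therefore be the shorter and the more advanced of the two. The C6-C7 contact should stay somewhat longer, since a secondary alkyl carbon would have to attack the central allene carbon. The forecaster concluded that the transition state should be central, since the breaking bond would be far along while the new contacts stayed long.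

Now to the calculation. The level is B3LYP-D3(BJ)/def2-SVP in the gas phase and the energies are given in electronic energy, unless something else is named; a barrier is counted from the complex of the two partners. The first thing to settle is the height of the step, and the calculation gives a barrier of 80.1 kcal/mol in electronic energy above the complex of the two partners at B3LYP-D3(BJ)/def2-SVP in the gas phase. The blind forecast of 65.0 kcal/mol for the barrier in electronic energy above the complex of the two partners at B3LYP-D3(BJ)/def2-SVP in the gas phase lies 15.1 kcal/mol under the calculated value.

Each partner pays for reaching its shape at the saddle point. The electronic distortion energy of partner B at B3LYP-D3(BJ)/def2-SVP in the gas phase, 15.1 kcal/mol, is smaller than that of partner A, 61.9 kcal/mol. Set against that cost stands an electronic interaction energy of -1.7 kcal/mol between the two distorted partners at the transition state at B3LYP-D3(BJ)/def2-SVP in the gas phase. The frontier orbitals of the two partners offer a further reading: the gap from the HOMO of partner A to the LUMO of partner B, 6.9 eV, and the gap from the HOMO of partner B to the LUMO of partner A, 6.9 eV, are about the same. At the far end of the path stands a reaction energy in electronic energy between the minima at the two ends of the path at B3LYP-D3(BJ)/def2-SVP in the gas phase that comes to -32.5 kcal/mol.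

The geometry of the saddle point comes next, bond by bond. The optimised structure has C6-C7 at 2.54 Å at the transition state, against C6-C7 at 1.52 Å at the product end of the path. The blind forecast of 2.30 Å for C6-C7 at the transition state is 0.24 Å shorter than the calculated value.

The other forming bond is C2-C5, and here the calculation has C2-C5 at 1.72 Å, against C2-C5 at 1.53 Å at the product end of the path. The blind forecast of 2.10 Å for C2-C5 at the transition state is 0.38 Å longer than the calculated value.

The ring also holds C6-C2 at 1.96 Å, against C6-C2 at 1.53 Å at the reactant end of the path. The motion across the saddle point carries a single imaginary frequency of 863i cm-1. Of the stretching of the three forming and breaking bonds in the imaginary mode, C6-C2 makes up 55%, and of the stretching of the three forming and breaking bonds in the imaginary mode, C2-C5 makes up 37%.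

That leaves the look of the transition state. The charges are IAO charges and the bond orders are of Wiberg's kind, in the IAO basis. Across the ring the computed values are a bond order of 0.19 for C6-C7 at the transition state, a bond order of 0.65 for C2-C5 and a bond order of 0.54 for C6-C2. At the transition state, C6-C7 is less advanced than C2-C5, and along the path C2-C5 changes before C6-C7. C6-C7 has covered 19% of the way to its product bond order at the transition state, while C2-C5 has covered 68% of the way to its product bond order. C6-C2 has covered 44% of the way to its product bond order. The guess that C6-C2 would be nearly broken before either new bond had formed much does not hold: C2-C5 is further along than C6-C2. The three forming and breaking bonds have made 44% of their change in bond order on average. The blind forecast that the transition state would be central holds: the transition state is central.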